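`Cl[C:3]([CH:2]=[CH2:9])=[CH2:1].COC(=O)[C:6](F)=[CH2:8]`

The ring in which the bonds change has six atoms: C1, C3, C2 and C9 of the diene `Cl[C:3]([CH:2]=[CH2:9])=[CH2:1]`, and C6 and C8 of the alkene `COC(=O)[C:6](F)=[CH2:8]`. The diene is an open chain of four carbons with two double bonds, C3-C1 and C9-C2, joined through the single bond C2-C3. Its ends, C1 and C9, are methylene carbons; C2 carries one hydrogen, and C3, next to the end C1, carries the chlorine. In the alkene, C8 is a methylene end, and C6 carries a fluorine and a methoxycarbonyl group. The transition state is exo, with the methoxycarbonyl group as the reference group. Two bonds form: C9-C8 joins one diene end to the methylene end of the alkene, and C1-C6 joins the other diene end to the alkene carbon that bears the fluorine. C3-C1, C9-C2 and C8-C6 each drop to a single bond, and C2-C3 rises to a double bond. The product `COC(=O)[C@@:6]1(F)[CH2:8][CH2:9][CH:2]=[C:3](Cl)[CH2:1]1` holds a new ring of six carbons, in which C6 bears the fluorine and the ester group and C3 bears the chlorine on the ring's one double bond.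

Of this reaction's class 50 reactions are computed by us and summarised on a card (the numbers of one class's reactions, counted together); each is, as drawn, a Diels-Alder reaction; these reactions all pair itaconic anhydride or a monosubstituted alkene with a 1-substituted or 2-substituted open-chain diene, or a 1,1-disubstituted alkene with a 2-substituted one; the card takes, of each reaction, the path that puts the dienophile's carbonyl group on its double bond exo (away from the diene's inner carbons) and places the carbon that bears it 1,3 to the diene's substituted carbon on the new ring. The level is ωB97M-V/def2-TZVP//B3LYP-D3(BJ)/def2-SVP in the gas phase, the energies are electronic, and a barrier counts from the separated molecules. With 16.7 kcal/mol as their median, eight of ten of the card's barriers fall between 15.3 kcal/mol and 22.0 kcal/mol. Tried on its own members, each left out in turn, the median of the others misses the calculated barrier by 2.0 kcal/mol on the mean; 72% of these estimates lie within two kcal/mol. Estimated from the other members alone, this reaction's barrier is 16.7 kcal/mol. 19.4 kcal/mol is the barrier from this reaction's own calculation. Of the card's barriers eight in ten fill a range, and this one lies inside it. The estimate missed by 2.7 kcal/mol, too low; that is larger than the card's mean error of 2.0 kcal/mol. For the two forming bonds the card keeps two counts: one of the shorter and one of the longer in each reaction; at the saddle point, for the shorter forming bond (C9-C8 here) eight of ten of the card's reactions have 2.05 Å to 2.13 Å, the card estimates 2.10 Å, and the calculation gives 2.13 Å; for the longer forming bond (C1-C6 here) eight of ten of the card's reactions have 2.39 Å to 2.50 Å, the card estimates 2.46 Å, and the calculation gives 2.42 Å.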